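`N#CC[N:7]=[N+:9]=[N-:2].CC(=O)N(C)C[C:1]#[CH:5]`

Two bonds have to be made, N7-C1 and N2-C5, and the drawing marks no bond that has to break: `N#CC[N:7]=[N+:9]=[N-:2].CC(=O)N(C)C[C:1]#[CH:5]>>CC(=O)N(C)C[c:1]1[n:7](CC#N)[n:9][n:2][cH:5]1`. The step drawn here, read from left to right, is a 1,3-dipolar cycloaddition of an azide to an alkyne.

Trust the labels and nothing else, and read them one atom at a time. In the azide `N#CC[N:7]=[N+:9]=[N-:2]`, N7 carries the methylene group that leads on to the cyano group, N9 is the central nitrogen, and N2 is the terminal one. In the alkyne `[CH:5]#[C:1]CN(C)C(C)=O`, C1 carries the methylene group that leads on to the amide nitrogen, and C5 is the terminal carbon with its hydrogen. On the right, N7 is bonded to C1 and N2 is bonded to C5, while N9 stays between N7 and N2. The product `CC(=O)N(C)C[c:1]1[cH:5][n:2][n:9][n:7]1CC#N` holds a five-membered ring. The two side chains therefore stand on neighbouring ring atoms, N7 and C1. C1-C5 is drawn as a triple bond on the left.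

The drawing settles the connections and leaves three things open: where the transition state lies, what the two forming bonds look like there, and how high it stands. A sceptic asks for the terms of any number. The setting, unless another is named: electronic energy, B3LYP-D3(BJ)/def2-SVP, the gas phase, with a barrier measured from the complex of the two partners. Bond orders are Wiberg bond orders in the IAO basis.

Where does the transition state lie? The transition state lies at 29% of the stretch of the path in which the bonds change. N7-C1 and N2-C5 are the bonds to inspect at that spot, so what do they measure? 29% of the way along the stretch of the path in which the bonds change, the electronic energy at B3LYP-D3(BJ)/def2-SVP in the gas phase lies 17.2 kcal/mol above the complex of the two partners; N7-C1 measures 2.24 Å (bond order 0.25), N2-C5 measures 2.15 Å (0.31). Does that count as early or as late? Early or late is judged here by the bond orders: on average the two forming bonds have come 21% of their way at the transition state (early under 40%, late over 60%), which makes it early; the place on the way, in per cent of the stretch, is a second measure. The path has a single stage.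

How high is the climb to that saddle point? The calculation gives a barrier that comes to 17.2 kcal/mol in electronic energy above the complex of the two partners at B3LYP-D3(BJ)/def2-SVP in the gas phase. Beside it stands a barrier that comes to 22.0 kcal/mol in electronic energy above the complex of the two partners at ωB97M-V/def2-TZVP//B3LYP-D3(BJ)/def2-SVP in the gas phase.

Beyond the peak, what do N7-C1 and N2-C5 measure? 77% of the way along the stretch of the path in which the bonds change, the electronic energy at B3LYP-D3(BJ)/def2-SVP in the gas phase lies 26.5 kcal/mol below the complex of the two partners; N7-C1 measures 1.75 Å (bond order 0.88), N2-C5 measures 1.57 Å (1.05). The path goes on beyond the point at 77% of that stretch: the energy there is still 43.6 kcal/mol above the minimum at the product end of the path. Read from left to right, the step has a reaction energy that comes to -70.1 kcal/mol in electronic energy between the minima at the two ends of the path at B3LYP-D3(BJ)/def2-SVP in the gas phase.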